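Every bond stays in place across this step, and the fused framework, its substituents and both stereocentres are the same at start and end: `c1cc(C(F)(F)F)ncc1S(N1[C@@H:1](C(=O)c2[nH]ncc2[C@@H]1C1CC1)[CH:3]1[CH2:7][CH2:4][O:6][CH2:5][CH2:2]1)(=O)=O`. C1 belongs to a ring fused to a pyrazole, and it lies between a ketone carbon and a nitrogen. That nitrogen bears a sulfonyl group leading to a pyridine with a trifluoromethyl group, while the ring carbon on its other side carries a cyclopropyl group. What happens here is a tetrahydropyran ring passing out of its chair. The moving atoms run C2-C5-O6-C4-C7-C3, with O6 across the ring from C3, and the whole fused framework hangs from C3 through C1. A neural network potential named OrbMol v2 gave the coordinates and energies. The drawing leaves several matters open. Does C1 stand axial or equatorial on C3 before the ring moves? Which shape does the ring reach on the far side of the step? How much puckering does it carry at the top of the barrier? How much energy does the passage cost, and how much does the way home cost? C1 on C3 is equatorial in the starting chair. A chair lies at the start and a twist-boat at the end. At the top of the barrier the ring's puckering amplitude comes to 0.59 Å; it is 0.57 Å in the chair and 0.79 Å in the twist-boat. Values are gas-phase electronic energy, measured from the starting form. The passage out of the chair costs a barrier of 10.1 kcal/mol. The path was followed from a single initial conformer. The second minimum sits 5.2 kcal/mol above the first. The twist-boat then faces a return barrier of 4.9 kcal/mol. The potential imitates ωB97M-V/def2-TZVPD. All these figures belong to a single path of the ring C2-C5-O6-C4-C7-C3, with C1 carried along on C3. Other ways out of this chair, and the other chair, were not computed.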